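How high is the barrier of this step, and which number should I quote?

Let us start with what is drawn: `C[CH:5]=[N+:3]=[N-:9].CN(C)[C:4]#[C:7]C>>CN(C)[C:4]1=[C:7](C)[N:9]=[N:3][C@@H:5]1C`. C5 carries a methyl group and is bonded to N3, and N3 is bonded to the terminal N9. On the other partner, C4 carries the dimethylamino group and C7 carries a methyl group.

The step drawn here, read from left to right, is a 1,3-dipolar cycloaddition of a diazo compound to an alkyne.

Two bonds form, C5-C4 and N9-C7. C5-N3 drops to a single bond. The product has a ring of five atoms, with C4 doubly bonded to C7 and N3 doubly bonded to N9.

Before any calculation, what would one expect from these structures? A forecaster looked at them blind. The forecaster reasoned that the dimethylamino group on C4 would push electron density onto C7. It reasoned that C5 would be the nucleophilic end of the diazo partner and N9 the electrophilic end. The forecaster concluded that the charges would match in the orientation drawn. The forecaster argued that the strong donor should pull the barrier toward the bottom of the range it assumed for additions of this type. The forecaster reasoned further that using up the weak pi bonds of the alkyne and the high-energy dipole would release a lot of energy. It expected a strongly downhill step.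

Now for your question, which needs a convention. Unless something else is named, an energy here is an electronic energy at ωB97M-V/def2-TZVP on geometries from B3LYP-D3(BJ)/def2-SVP in the gas phase and a barrier is counted from the complex of the two partners.

On that footing, the calculation finds a barrier of 24.3 kcal/mol at ωB97M-V/def2-TZVP//B3LYP-D3(BJ)/def2-SVP in the gas phase, in electronic energy, above the complex of the two partners.

The blind forecast of 11.0 kcal/mol for the barrier in electronic energy above the complex of the two partners at ωB97M-V/def2-TZVP//B3LYP-D3(BJ)/def2-SVP in the gas phase came out 13.3 kcal/mol too low.

Every figure from here on describes that one saddle point, and only the kind of energy varies. Adding the vibrational zero-point energy brings us to a barrier of 24.6 kcal/mol at ωB97M-V/def2-TZVP//B3LYP-D3(BJ)/def2-SVP in the gas phase, in electronic energy with zero-point energy, above the complex of the two partners. The next kind of energy is enthalpy, with a barrier of 23.3 kcal/mol at ωB97M-V/def2-TZVP//B3LYP-D3(BJ)/def2-SVP in the gas phase, in enthalpy, above the complex of the two partners.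

The quantity that enters the rate constant of transition-state theory comes next: the work needed to carry the molecules up to the saddle point at a given temperature and pressure, with heat and disorder both counted.

Treating all vibrations as harmonic, the calculation arrives at a barrier of 27.8 kcal/mol at ωB97M-V/def2-TZVP//B3LYP-D3(BJ)/def2-SVP in the gas phase, in free energy (harmonic, 1 atm), above the complex of the two partners. The treatment of the low modes comes next, and it yields a barrier of 26.3 kcal/mol at ωB97M-V/def2-TZVP//B3LYP-D3(BJ)/def2-SVP in the gas phase, in free energy (low modes after Grimme, 1 atm), above the complex of the two partners. The standard state is the remaining choice. The harmonic treatment then has a barrier of 27.8 kcal/mol at ωB97M-V/def2-TZVP//B3LYP-D3(BJ)/def2-SVP in the gas phase, in free energy (harmonic, 1 M), above the complex of the two partners. With the low modes after Grimme, the value to quote is a barrier of 26.3 kcal/mol at ωB97M-V/def2-TZVP//B3LYP-D3(BJ)/def2-SVP in the gas phase, in free energy (low modes after Grimme, 1 M), above the complex of the two partners.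

Last, let us see where the step leads. The geometry method gives a -53.7 kcal/mol reaction energy at B3LYP-D3(BJ)/def2-SVP in the gas phase, in electronic energy, between the minima at the two ends of the path. The step has a -58.2 kcal/mol reaction energy at ωB97M-V/def2-TZVP//B3LYP-D3(BJ)/def2-SVP in the gas phase, in electronic energy, between the minima at the two ends of the path.

The blind forecast of -46.0 kcal/mol for the reaction energy in electronic energy between the minima at the two ends of the path at ωB97M-V/def2-TZVP//B3LYP-D3(BJ)/def2-SVP in the gas phase came out 12.2 kcal/mol too high.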